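`C[C:3](=[O:5])/[C:8](N)=[CH:1]/O`

Four atoms carry every change in this step: C1, C8, C3 and O5, and at the saddle point they form a ring of four atoms. In the open-chain reactant `C[C:3](=[O:5])/[C:8](N)=[CH:1]/O` the carbonyl oxygen O5 sits on C3, C3 is joined to C8, and C8 is joined to C1, the carbon that bears the hydroxyl group.

What must happen to reach `C[C:3]1=[C:8](N)[CH:1](O)[O:5]1`? The bond C1-O5 forms. As drawn, C8-C1 drops to a single bond, C3-C8 rises to a double bond, and C3-O5 drops to a single bond. The methyl group on C3, the amino group on C8 and the hydroxyl group on C1 stay where they are.

How are the energies counted? The convention comes before any number: what follows is electronic energy at B3LYP-D3(BJ)/def2-SVP in the gas phase wherever nothing else is named, with each barrier counted from the minimum at the reactant end of the path. The saddle point and the minima on both sides of it were optimised at that level, and the other two levels are single points on those structures.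

How high is the saddle point at the level that found it? For the ring closure the calculation gives a barrier in electronic energy above the minimum at the reactant end of the path at B3LYP-D3(BJ)/def2-SVP in the gas phase that comes to 44.5 kcal/mol. And where does the product end lie? The same level yields a 33.3 kcal/mol reaction energy in electronic energy between the minima at the two ends of the path at B3LYP-D3(BJ)/def2-SVP in the gas phase.

What remains when the dispersion term is left out? The single points then show a barrier in electronic energy above the minimum at the reactant end of the path at B3LYP/def2-SVP//B3LYP-D3(BJ)/def2-SVP in the gas phase that comes to 43.8 kcal/mol, along with a 32.1 kcal/mol reaction energy in electronic energy between the minima at the two ends of the path at B3LYP/def2-SVP//B3LYP-D3(BJ)/def2-SVP in the gas phase. As for the term itself, at B3LYP-D3(BJ)/def2-SVP, in electronic energy, the D3(BJ) dispersion term moves the barrier, counted from the minimum at the reactant end of the path, by 0.7 kcal/mol, which counts as about the same.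

What does the third level make of the same step? Here the closure has a barrier in electronic energy above the minimum at the reactant end of the path at M06-2X/def2-TZVP//B3LYP-D3(BJ)/def2-SVP in the gas phase that comes to 44.2 kcal/mol, and the two ends of the path are separated by a 27.8 kcal/mol reaction energy in electronic energy between the minima at the two ends of the path at M06-2X/def2-TZVP//B3LYP-D3(BJ)/def2-SVP in the gas phase. For the barrier, set against B3LYP-D3(BJ)/def2-SVP, M06-2X/def2-TZVP//B3LYP-D3(BJ)/def2-SVP moves the barrier, counted from the minimum at the reactant end of the path, by 0.3 kcal/mol, which counts as about the same, both in electronic energy in the gas phase.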